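Let us put the step on the board: `C=CC[N:4]=[N+:8]=[N-:3].FC(F)[C:7]#[CH:2]>>C=CC[n:4]1[n:8][n:3][cH:2][c:7]1C(F)F`. The step drawn here, read from left to right, is a 1,3-dipolar cycloaddition of an azide to an alkyne. Partner A is `C=CC[N:4]=[N+:8]=[N-:3]`, which bears N3, N4 and N8, and partner B is `[CH:2]#[C:7]C(F)F`, which bears C2 and C7.

On first sight of these structures the forecaster thought that the difluoromethyl group would lower the empty orbital of partner B. We read off the drawing that this group stands on C7 and that the allyl group stands on N4. N4-C7 and N3-C2 are the two bonds that form. The drawn product carries a five-membered ring.

The forecaster mistook N3 for the nucleophilic end, which in an azide is the substituted nitrogen, here N4. It reasoned that C2 would be the alkyne carbon most depleted of electron density. The forecaster concluded that N3-C2 should be the shorter of the two new bonds at the transition state. The forecaster argued that N4-C7 must join the substituted nitrogen to the substituted carbon, so that bond should be the longer one. The forecaster pictured a transition state lying midway along the path, with the alkyne bent and the azide bending. It concluded that the transition state should be central. The forecaster reasoned that the barrier would answer to two things: the activation of the alkyne and a small penalty for placing the difluoromethyl group beside the allyl group.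

Now we turn to the calculation and begin with the geometry. The optimised saddle point has an N4-C7 distance of 2.17 Å at the transition state. The forecast of 2.30 Å for N4-C7 turned out 0.13 Å too long, which counts as a hit. Next we look across the ring in the making to the other new bond, where the structure shows an N3-C2 distance of 2.19 Å. The forecast of 2.15 Å for N3-C2 turned out 0.04 Å too short, which counts as a hit. The finished ring carries an N4-C7 distance of 1.36 Å at the product end of the path and an N3-C2 distance of 1.36 Å.

To follow the new bonds we fix our terms: the bond orders are of Wiberg's kind, in the IAO basis and the charges are IAO charges, at B3LYP-D3(BJ)/def2-SVP. At the saddle point the two new bonds stand at a bond order of 0.27 for N4-C7 at the transition state and a bond order of 0.30 for N3-C2. Inside the azide and the alkyne we read a bond order of 2.12 for N8-N3 and a bond order of 2.55 for C7-C2. N4-C7 has covered 21% of the way to its product bond order, and N3-C2 has covered 22% of the way to its product bond order. N3-C2 and N4-C7 are about equally far along at the transition state. The two forming bonds have made 22% of their change in bond order on average at the transition state. On the character of the saddle point, the blind forecast that the transition state would be central does not hold: this is an early transition state. The path runs in one stage.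

We also glance at the frontier orbitals: the gap from the HOMO of partner B to the LUMO of partner A at B3LYP-D3(BJ)/def2-SVP, 7.7 eV, is larger than the gap from the HOMO of partner A to the LUMO of partner B at B3LYP-D3(BJ)/def2-SVP, 7.0 eV.

Now we come to the energies. Unless something else is named, an energy here is an electronic energy at ωB97M-V/def2-TZVP on geometries from B3LYP-D3(BJ)/def2-SVP in the gas phase and a barrier is counted from the complex of the two partners. Over the whole step the calculation arrives at a reaction energy of -74.2 kcal/mol in electronic energy between the minima at the two ends of the path at ωB97M-V/def2-TZVP//B3LYP-D3(BJ)/def2-SVP in the gas phase. For the saddle point we have a barrier that comes to 20.2 kcal/mol in electronic energy above the complex of the two partners at ωB97M-V/def2-TZVP//B3LYP-D3(BJ)/def2-SVP in the gas phase. The blind forecast of 18.5 kcal/mol for the barrier in electronic energy above the complex of the two partners at ωB97M-V/def2-TZVP//B3LYP-D3(BJ)/def2-SVP in the gas phase turned out 1.7 kcal/mol too low, which counts as a hit.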